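The bonds to be made and broken can be read from the step as drawn, `COC(=O)C[N+:4](=[CH2:2])[O-:9].C1CC1[CH:5]=[CH2:7]>>COC(=O)C[N:4]1[CH2:2][C@H:5](C2CC2)[CH2:7][O:9]1`. C2-C5 and O9-C7 form. C2-N4 drops to a single bond, and C5-C7 drops to a single bond as well. C2 is the methylene end of the nitrone and O9 is its oxygen, while C5 carries the cyclopropyl group and C7 is the methylene end of the alkene. As drawn, from left to right, this step is a 1,3-dipolar cycloaddition of a nitrone to an alkene.

The saddle point and the minima on both sides were optimised at B3LYP-D3(BJ)/def2-SVP. At the saddle point the reacting atoms form a ring of five atoms, and the shape is endo. What has to be known before a barrier can be trusted as a figure? Its level, to begin with. How high is the barrier at the geometry's own level, and what do the other levels give as single points? What follows is electronic energy at B3LYP-D3(BJ)/def2-SVP in the gas phase, with each barrier counted from the separated molecules, wherever nothing else is named.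

The geometry's own level places the saddle point at an 8.2 kcal/mol barrier in electronic energy above the separated molecules at B3LYP-D3(BJ)/def2-SVP in the gas phase. With the other basis set, the single points yield a 13.4 kcal/mol barrier in electronic energy above the separated molecules at B3LYP-D3(BJ)/def2-TZVP//B3LYP-D3(BJ)/def2-SVP in the gas phase. With the other functional, the calculation has a 6.8 kcal/mol barrier in electronic energy above the separated molecules at PBE0-D3(BJ)/def2-SVP//B3LYP-D3(BJ)/def2-SVP in the gas phase.

A sceptic then asks the same of the two ends of the step. How far apart do the reactants and the product `COC(=O)CN1C[C@H](C2CC2)CO1` lie? The geometry's own level brings a reaction energy that comes to -30.9 kcal/mol in electronic energy between the separate, relaxed molecules of the two sides at B3LYP-D3(BJ)/def2-SVP in the gas phase. The level with the other basis set brings a reaction energy that comes to -24.0 kcal/mol in electronic energy between the separate, relaxed molecules of the two sides at B3LYP-D3(BJ)/def2-TZVP//B3LYP-D3(BJ)/def2-SVP in the gas phase. The level with the other functional brings a reaction energy that comes to -38.6 kcal/mol in electronic energy between the separate, relaxed molecules of the two sides at PBE0-D3(BJ)/def2-SVP//B3LYP-D3(BJ)/def2-SVP in the gas phase.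

One question remains: what is the size and direction of each shift in the barrier, measured against the geometry's own level? Taking the level with the other basis set, in electronic energy in the gas phase, the change from B3LYP-D3(BJ)/def2-SVP to B3LYP-D3(BJ)/def2-TZVP//B3LYP-D3(BJ)/def2-SVP raises the barrier, counted from the separated molecules, by 5.2 kcal/mol. Taking the level with the other functional, in electronic energy in the gas phase, the change from B3LYP-D3(BJ)/def2-SVP to PBE0-D3(BJ)/def2-SVP//B3LYP-D3(BJ)/def2-SVP lowers the barrier, counted from the separated molecules, by 1.4 kcal/mol. Outside that comparison, ωB97M-V/def2-TZVP, which benchmarks usually find more accurate, gives this step a barrier of 13.8 kcal/mol and a reaction energy of -34.5 kcal/mol on the same geometries.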